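A: Faced with `C[C:1](=O)[O:5]/[CH:9]=[N:6]/c1ccccc1>>C[C:1](=O)[N:6](c1ccccc1)[CH:9]=[O:5]`, the forecaster pictured an acetyl group walking from O5 to N6 across C9.

B: As drawn, from left to right, this step is a Mumm rearrangement. What can be read off the drawing?

A: In the reactant, C1 carries the methyl group and a carbonyl oxygen and is bound to O5. O5 is bound to C9, and C9 is double-bonded to N6, which bears the phenyl ring. In the product, N6 carries the phenyl ring, the acetyl group and C9, and C9 is double-bonded to O5. So N6-C1 forms and O5-C1 breaks, and a single carbon, C9, lies between O5 and N6.

B: What did the forecaster make of that single carbon?

A: It reasoned that N6 and O5 must both be bound to C1 at once, in a small ring through C1, O5, C9 and N6. The forecaster mistakenly thought such a ring would force acute angles at every corner; the angles would be compressed, but not all acute. It also expected the nitrogen lone pair to be kept from its preferred line of approach to the carbonyl.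

B: And the barrier?

A: The forecaster expected it to stand above that of an ordinary intermolecular acyl transfer. The forecaster thought the phenyl group would make N6 a little less nucleophilic, and that its lone pair would stay available. The acetyl carbon should act as a normal carbonyl electrophile, with the methyl group neither activating nor hindering much.

B: And the position of the transition state?

A: The forecaster judged the driving force considerable, with both acyl groups sharing the nitrogen lone pair in the product and a strong carbon-oxygen double bond at C9. That driving force should pull the transition state somewhat toward the reactant side. The forecaster argued that the small ring would work against this pull. It thought C1 would have to be roughly tetrahedral already, with both partial bonds of similar length. The forecaster concluded that the transition state would be central, with N6-C1 a bit longer than O5-C1.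

B: Now the calculation. How high is the climb?

A: Unless something else is named, an energy here is a free energy (low modes after Grimme, 1 M) at ωB97M-V/def2-TZVP on geometries from B3LYP-D3(BJ)/def2-SVP in the gas phase, and a barrier is counted from the reactant at its lowest located minimum. The calculation gives a barrier of 20.1 kcal/mol in free energy (low modes after Grimme, 1 M) above the reactant at its lowest located minimum at ωB97M-V/def2-TZVP//B3LYP-D3(BJ)/def2-SVP in the gas phase. The blind forecast of 32.0 kcal/mol for the barrier in free energy (low modes after Grimme, 1 M) above the reactant at its lowest located minimum at ωB97M-V/def2-TZVP//B3LYP-D3(BJ)/def2-SVP in the gas phase was 11.9 kcal/mol too high.

B: And the step as a whole?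

A: It comes to a -15.9 kcal/mol reaction energy in free energy (low modes after Grimme, 1 M) between the separate, relaxed molecules of the two sides at ωB97M-V/def2-TZVP//B3LYP-D3(BJ)/def2-SVP in the gas phase.

B: Is the saddle point a proper one?

A: The optimised structure has a single imaginary frequency of 350i cm-1.

B: Then the bond that forms.

A: The finished bond comes to N6-C1 at 1.43 Å at the product end of the path, and the saddle point has N6-C1 at 1.94 Å at the transition state. The forecast of 1.90 Å for N6-C1 was 0.04 Å too short, which counts as a hit.

B: And the bond that breaks?

A: The path opens with O5-C1 at 1.40 Å at the reactant end of the path, and the saddle point has O5-C1 at 1.82 Å at the transition state. The forecast of 1.72 Å for O5-C1 was 0.10 Å too short, which counts as a hit.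

B: By bond order is meant the Wiberg bond order in the IAO basis, by charge the IAO charge, at B3LYP-D3(BJ)/def2-SVP. What do the two bonds carry at the saddle point?

A: There the calculation finds a bond order of 0.39 for N6-C1 at the transition state and a bond order of 0.43 for O5-C1. Across the step, C9-O5 rises to a double bond and C9-N6 drops to a single bond. The saddle point shows a bond order of 1.37 for C9-O5 and a bond order of 1.52 for C9-N6.

B: Where does the charge sit on the atoms involved?

A: The reactant end has -0.31 e on O5 at the reactant end of the path, and the saddle point has -0.42 e on O5 at the transition state. The attacking atom shows -0.31 e on N6 at the reactant end of the path, then -0.28 e on N6 at the transition state. The acetyl carbon shows 0.53 e on C1 at the reactant end of the path, then 0.50 e on C1 at the transition state.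

B: What does the imaginary mode stretch?

A: Of the stretching of the two forming and breaking bonds in the imaginary mode, N6-C1 makes up 36%. Of the stretching of the two forming and breaking bonds in the imaginary mode, O5-C1 makes up 64%.

B: How far have the two bonds come by bond order?

A: N6-C1 has covered 37% of the way to its product bond order at the transition state, and O5-C1 has covered 55% of the way to its product bond order. On average the two forming and breaking bonds stand at 46% of their change in bond order, and the calculation reports a synchronicity of 0.81 at the transition state.

B: Where does that place the saddle point on the path?

A: The blind forecast that the transition state would be central holds: the saddle point is central.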